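`C=[C:5](/[CH:8]=[CH:4]\O)[C:6](C)(C)[CH3:9]`

The forecaster's first thought, I gather, was a ring. The forecaster pictured the six reacting atoms H9, C9, C6, C5, C8 and C4 arranged as a cycle. I note that and look at the structures myself.

The reactant is `C=[C:5](/[CH:8]=[CH:4]\O)[C:6](C)(C)[CH3:9]`. C6 is a carbon with three methyl groups, and C9 is one of them. C6 is bonded to C5. C5 is bonded to C8, and C8 is double-bonded to C4, which bears the hydroxyl group. The products are `C[C:6](C)=[CH2:9]` and `C=[C:5]=[CH:8][CH2:4]O`. I set the two sides next to each other. C9-H9 breaks. C6-C5 breaks. C4-H9 forms. C6-C9 rises to a double bond. C5-C8 rises to a double bond. C4-C8 drops to a single bond. That is the bookkeeping. I commit to it.

Now the forecaster's reasoning on the barrier. The forecaster thought the two methyl groups on C6 would stabilise the loosening of C6-C5. It reasoned that the hydroxyl group would make C4 a willing acceptor for H9. Against that, the forecaster argued that the cumulated double bonds of the product would give back less than an ordinary alkene. It reasoned also that the methyl bond to hydrogen would be strong and unactivated. The forecaster expected the two aids to take something off the barrier.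

Next the geometry. The forecaster expected C6-C5 to be stretched at the saddle point but partly intact. It expected H9 to sit roughly between its two carbons, and it guessed that H9 would be somewhat closer to C9 than to C4. The forecaster concluded that such a balanced arrangement should give a central transition state.

That is all of the forecast. I turn to the calculation.

The energies are electronic energies at B3LYP-D3/TZVP in the gas phase, each side as the set optimised it, each molecule on its own: the energies and the saddle point come from the RGD1 data set, which assigned the saddle point to this reaction with a trained classifier and reports no path followed from it at a DFT level. Ours are the bond orders (Wiberg, IAO basis) and the IAO charges, at B3LYP-D3(BJ)/def2-SVP on the set's geometries.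

I take the hydrogen to begin with. The optimised saddle point has C9-H9 measuring 1.35 Å at the transition state. On this distance, the forecast of 1.38 Å for C9-H9 came out 0.03 Å too long, which counts as a hit. The other side of the hydrogen shows C4-H9 measuring 1.39 Å. In bond orders I read C9-H9 with a bond order of 0.48 and C4-H9 with a bond order of 0.43.

Now the carbon-carbon bond. The same geometry has C6-C5 measuring 2.45 Å. The forecast of 2.15 Å for C6-C5 came out 0.30 Å too short. Its bond order goes beside that of the hydrogen's old bond: the bond order of C6-C5 at the transition state, 0.30, is smaller than that of C9-H9, 0.48.

The three bonds that only change order come next. I find C6-C9 with a bond order of 1.41 at the transition state, C5-C8 with a bond order of 1.55 and C4-C8 with a bond order of 1.27.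

How far has each forming or breaking bond come? For the hydrogen: C9-H9 has made 51% of its change in bond order, and C4-H9 has made 46% of its change in bond order. At the transition state, C9-H9 and C4-H9 are about equally far along. For the carbon pair, C6-C5 has made 69% of its change in bond order at the transition state. One figure for all three: on average the three forming and breaking bonds stand at 55% of their change in bond order. As to where the saddle point stands between the two sides, the blind forecast that the transition state would be central holds: the saddle point is central.

The energies remain. The products come out with a reaction energy that comes to 34.3 kcal/mol. For the way back there is a 33.3 kcal/mol reverse barrier above the separate products. The forward climb comes out as a 67.6 kcal/mol barrier above the reactant. Against that height, the blind forecast of 42.0 kcal/mol for the barrier came out 25.6 kcal/mol too low.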